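`C[N+:5](C)([CH2:7][CH:1]=[CH2:6])[CH-:2][c:3]1cc(F)cc(F)c1>>C[N:5](C)[C@H:2]([CH2:6][CH:1]=[CH2:7])[c:3]1cc(F)cc(F)c1`

`C[N+:5](C)([CH2:7][CH:1]=[CH2:6])[CH-:2][c:3]1ncco1>>C[N:5](C)[C@H:2]([CH2:6][CH:1]=[CH2:7])[c:3]1ncco1`

The two reactions shown share their class: either one, taken from left to right as drawn, is a [2,3]-sigmatropic rearrangement of an allylic sulfonium or ammonium ylide.

The 3,5-difluorophenyl member and the oxazol-2-yl member share one reacting frame on the left-hand side: a nitrogen, N5, with a formal positive charge, bearing two methyl groups, an allyl chain attached through C7, and the carbon C2, which carries one hydrogen and a formal negative charge. The allyl chain runs from C7 through C1 to the terminal methylene carbon C6, with the double bond between C1 and C6. The right-hand side of each reaction is a neutral tertiary amine: N5 holds its two methyl groups and C2, and C2 bears the allyl chain through C6. The bond C6-C2 is new on the right-hand side, and C7-N5 is gone. C1-C7 rises to a double bond and C6-C1 drops to a single bond, which makes C7 the terminal methylene carbon of the right-hand side. The formal charges on N5 and C2 are absent there. The one group changed between the members is the group on C2: a 3,5-difluorophenyl ring in one, an oxazol-2-yl ring in the other. On both sides it is bound through its ring atom C3 directly to C2, an atom whose bonds change. In the oxazol-2-yl member C3 stands between the ring oxygen and the ring nitrogen; in the 3,5-difluorophenyl member each fluorine stands on a ring carbon two bonds from C3.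

Reaction energies are ranked with their signs, the more negative being the lower, and not ranked at 1.0 kcal/mol or less apart; neither the kind of energy nor the medium changes: each number is an electronic reaction energy in the gas phase; for both members the reaction energy is taken between the reactant and the product, each at its lowest located minimum, right-hand side less left-hand side; reactants and products keep the structures optimised at B3LYP-D3(BJ)/def2-SVP, at whichever level their energy is computed.

At B3LYP/def2-SVP, -53.4 kcal/mol is computed as the reaction energy of the 3,5-difluorophenyl member, -44.8 kcal/mol as that of the oxazol-2-yl member; the two differ by 8.6 kcal/mol, with the 3,5-difluorophenyl member the lower.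

At B3LYP-D3(BJ)/def2-SVP the reaction energy of the 3,5-difluorophenyl member is -51.3 kcal/mol and that of the oxazol-2-yl member -43.0 kcal/mol: the 3,5-difluorophenyl member is lower in reaction energy by 8.3 kcal/mol.

Run the oxazol-2-yl member's reaction forwards and the 3,5-difluorophenyl member's backwards, on paper: the energy of that exchange is the oxazol-2-yl member's reaction energy less the 3,5-difluorophenyl member's.

Between B3LYP/def2-SVP and B3LYP-D3(BJ)/def2-SVP the shifts in reaction energy are +2.1 kcal/mol for the 3,5-difluorophenyl member, +1.8 kcal/mol for the oxazol-2-yl member; the difference between the two changes by 0.3 kcal/mol, from +8.6 kcal/mol to +8.3 kcal/mol.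

From 41 reactions of this class 32 pairs were formed and counted: one reaction energy shifts by 1.1 kcal/mol and a pair's difference by 0.7 kcal/mol (median sizes); in eight pairs out of ten the difference changes by 1.2 kcal/mol at most; a lower member can be named at B3LYP/def2-SVP in 16 pairs: at B3LYP-D3(BJ)/def2-SVP the same member is lower in 10, the other in none, and the call is too close in 6; the pairs counted for the class include this pair.

In the case of one more pair from this class, the difference at B3LYP/def2-SVP serves as the estimate at B3LYP-D3(BJ)/def2-SVP, to within 1.2 kcal/mol eight times out of ten; of the 16 ranked pairs the ranking survives in 10; one reaction energy alone shifts by 1.1 kcal/mol in the median, more than the 0.7 kcal/mol of a difference but short of double; what is measured is the change of level, not the error of either level.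

This pair's own difference changes by 0.3 kcal/mol between the two settings, within the rule's 1.2 kcal/mol; at B3LYP/def2-SVP as at B3LYP-D3(BJ)/def2-SVP, the lower reaction energy belongs to the 3,5-difluorophenyl member.

How often such an estimate holds was counted on some computed cases of the class; for further cases it may hold less often.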